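`COC(=O)C[C:2]#[N+:3][S-:1].c1coc([C:9]#[CH:5])c1>>COC(=O)C[c:2]1[n:3][s:1][c:9](-c2ccco2)[cH:5]1`

`Clc1ccc([C:2]#[N+:3][S-:1])cc1.c1coc([C:9]#[CH:5])c1>>Clc1ccc(-[c:2]2[n:3][s:1][c:9](-c3ccco3)[cH:5]2)cc1`

As drawn, from left to right, either reaction is a 1,3-dipolar cycloaddition of a nitrile sulfide to an alkyne.

One change separates the two structures: the group on C2 of the nitrile sulfide. In the (methoxycarbonyl)methyl member that group is a methylene carbon carrying a methyl ester; in the 4-chlorophenyl member it is a benzene ring with chlorine para to the point of attachment. Everything else on the drawings is shared, so I note it once. The nitrile sulfide is a three-atom chain: C2 triple-bonded to N3, N3 bonded to S1, with a formal plus on N3 and a formal minus on S1. The partner in both is an ethynylfuran, a terminal alkyne: C9 is bonded to the furan carbon next to the ring oxygen, and C5 is the end carbon, bearing hydrogen. Two bonds form. C2-C5 joins the nitrile carbon to the terminal alkyne carbon, and S1-C9 joins sulfur to the alkyne carbon that bears the furan. No bond breaks as drawn. C2-N3 and C5-C9, triple bonds in the reactants, are ring bonds in the product. The changed group sits directly on C2, an atom that gains a bond; the ester lies further off, beyond the methylene carbon, and the chlorine lies further off too, across the benzene ring. Each product holds a five-membered isothiazole ring. Going round it: C2, N3, S1, C9, C5, back to C2. The furan stays on C9, C5 keeps its hydrogen, and C2 keeps the varied group.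

The level and the medium stay the same throughout: B3LYP-D3(BJ)/def2-SVP, in the gas phase; a gap is called only where it is larger than 1.0 kcal/mol; one set of geometries, from B3LYP-D3(BJ)/def2-SVP, serves both kinds of energy, and the harmonic frequencies come from there too; for either member a barrier is the height above the separated molecules; for the free energies every molecule counts as an ideal gas at 1 atm and 298.15 K; the free energy, unlike the electronic energy, counts that two separate molecules give up free motion to reach one saddle point.

In electronic energy the calculation gives 4.2 kcal/mol for the (methoxycarbonyl)methyl member and 6.1 kcal/mol for the 4-chlorophenyl member; between the two lies a gap of 1.9 kcal/mol, the (methoxycarbonyl)methyl member being the lower.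

In free energy one finds a barrier of 16.1 kcal/mol for the (methoxycarbonyl)methyl member and of 17.7 kcal/mol for the 4-chlorophenyl member; the (methoxycarbonyl)methyl member's is the lower by 1.6 kcal/mol.

The barriers move by +11.9 kcal/mol for the (methoxycarbonyl)methyl member and by +11.6 kcal/mol for the 4-chlorophenyl member between electronic energy and free energy; the gap between the two, counted as the 4-chlorophenyl member's barrier less the (methoxycarbonyl)methyl member's, changes from +1.9 kcal/mol to +1.6 kcal/mol, by 0.3 kcal/mol.

Among 343 counted pairs that 273 reactions of the class form, a barrier's move has a median size of 11.8 kcal/mol, a gap's move one of 0.4 kcal/mol, and eight of ten gaps move by no more than 1.0 kcal/mol; 116 of the pairs have a gap that is called in electronic energy: in free energy the order is kept in 84 of these, turned round in none and too close to call in 32; this pair is among those counted.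

With a further pair of the class in view, the gap in electronic energy carries over to free energy as it is, within 1.0 kcal/mol in eight cases of ten; a single barrier is another matter: its median move, 11.8 kcal/mol, is at least twice the gap's, 0.4 kcal/mol; what is counted is what the change of the kind of energy does to a pair's gap, not the error of the harmonic treatment.

This pair's own move of the gap, 0.3 kcal/mol, lies within the 1.0 kcal/mol that covers eight cases of ten; the pair's order holds: the (methoxycarbonyl)methyl member has the lower barrier in electronic energy and in free energy.

How often such an estimate holds was counted on some computed cases of the class; for further cases it may hold less often.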